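Before any energy, what can the drawing itself vouch for? The step is `COc1ccc(C[CH:8]=[O+:6][BH3-:7])cc1>>COc1ccc(C[CH2:8][O:6][BH2:7])cc1`. On the left, C8 carries one hydrogen and a methylene group, and that methylene group joins it to a benzene ring with a methoxy group in the para position. O6 stands between C8 and B7, and B7 carries three hydrogens, H7 among them. O6 bears a formal plus charge and B7 a formal minus charge; on the right both charges are gone. What must change? H7-C8 forms, B7-H7 breaks, and C8-O6 drops to a single bond. The step drawn here, read from left to right, is a hydride shift from boron to carbon in the Lewis adduct of a borane and a carbonyl compound.

So much for the drawing. It gives no height, and a sceptic asks for the conditions of a number along with the number. The saddle point and the minima on both sides were optimised at B3LYP-D3(BJ)/def2-SVP; every other level here is a single point on those geometries. Three things are open. How high is the barrier for carrying H7 across to C8? What is the reaction energy? And how far do those two numbers differ from one level to the next?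

Unless something else is named, barriers are counted from the reactant at its lowest located minimum and given in electronic energy, in the gas phase, at B3LYP-D3(BJ)/def2-SVP. For the height itself, the calculation has a 15.7 kcal/mol barrier at B3LYP-D3(BJ)/def2-SVP in the gas phase, in electronic energy, above the reactant at its lowest located minimum. For the whole step it has a reaction energy of -38.3 kcal/mol at B3LYP-D3(BJ)/def2-SVP in the gas phase, in electronic energy, between the reactant and the product, each at its lowest located minimum.

Can a change of basis set alone alter the answer? The next level changes the basis set and keeps the rest. That single point brings a 15.2 kcal/mol barrier at B3LYP-D3(BJ)/6-31G(d)//B3LYP-D3(BJ)/def2-SVP in the gas phase, in electronic energy, above the reactant at its lowest located minimum. For the whole step it brings a reaction energy of -38.1 kcal/mol at B3LYP-D3(BJ)/6-31G(d)//B3LYP-D3(BJ)/def2-SVP in the gas phase, in electronic energy, between the reactant and the product, each at its lowest located minimum. Going from B3LYP-D3(BJ)/def2-SVP to B3LYP-D3(BJ)/6-31G(d)//B3LYP-D3(BJ)/def2-SVP, in electronic energy in the gas phase, moves the barrier, counted from the reactant at its lowest located minimum, by 0.5 kcal/mol: the two values count as about the same.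

And another functional on the original basis set? That question goes to a further single point. This one returns a 15.4 kcal/mol barrier at ωB97X-D/def2-SVP//B3LYP-D3(BJ)/def2-SVP in the gas phase, in electronic energy, above the reactant at its lowest located minimum. For the whole step it returns a reaction energy of -40.6 kcal/mol at ωB97X-D/def2-SVP//B3LYP-D3(BJ)/def2-SVP in the gas phase, in electronic energy, between the reactant and the product, each at its lowest located minimum. Going from B3LYP-D3(BJ)/def2-SVP to ωB97X-D/def2-SVP//B3LYP-D3(BJ)/def2-SVP, in electronic energy in the gas phase, moves the barrier, counted from the reactant at its lowest located minimum, by 0.3 kcal/mol: the two values count as about the same.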